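I start from the drawing: `c1ccc([C:6]#[N+:9][S-:5])cc1.CC[C:1]#[CH:3]>>CC[c:1]1[c:6](-c2ccccc2)[n:9][s:5][cH:3]1`. The left-hand molecule comes first. C6 carries the phenyl ring and is triple-bonded to N9. N9 bears the formal plus charge. S5 is bonded to N9 and bears the formal minus charge. That gives me a chain of three atoms, C6, N9 and S5, with C6 and S5 at its two ends. Now the alkyne. C1 carries the ethyl group. C3 carries one hydrogen, and its other bond partner is C1, through the triple bond. So one alkyne carbon is substituted and the other is terminal. On the right of the arrow, the ethyl group is still on C1 and the phenyl ring is still on C6.

As drawn, from left to right, this step is a 1,3-dipolar cycloaddition of a nitrile sulfide to an alkyne.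

Now the bookkeeping, and I commit to it. Two bonds form as drawn: C6-C1 and S5-C3. C6 and C1 are neighbours on the right, so phenyl and ethyl stand on adjacent ring carbons. S5 is bonded to C3, which keeps its hydrogen. N9 lies between C6 and S5. The drawn product has a five-membered ring. C6-N9 and C1-C3 are drawn as triple bonds on the left and as ring bonds on the right.

Next I fix my terms. Energies are given in electronic energy at B3LYP-D3(BJ)/def2-SVP in the gas phase and a barrier is counted from the complex of the two partners, unless something else is named. Bond orders are Wiberg bond orders in the IAO basis.

I follow the path from the reactant end, and I watch C6-C1 and S5-C3. 3% into the stretch of the path in which the bonds change, the electronic energy at B3LYP-D3(BJ)/def2-SVP in the gas phase stands at 11.3 kcal/mol above the complex of the two partners; C6-C1 is 2.64 Å long (bond order 0.06), S5-C3 is 2.86 Å long (0.08).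

Where does the transition state lie? The transition state is reached at 25% of the stretch of the path in which the bonds change.

How high is it? The calculation gives a 15.7 kcal/mol barrier at B3LYP-D3(BJ)/def2-SVP in the gas phase, in electronic energy, above the complex of the two partners. Beside it stands an 18.1 kcal/mol barrier at ωB97M-V/def2-TZVP//B3LYP-D3(BJ)/def2-SVP in the gas phase, in electronic energy, above the complex of the two partners.

Is this transition state early or late? At the transition state the two forming bonds stand, on average, at 20% of their change in bond order; under 40% counts as early and over 60% as late, so it is early; the per cent of the stretch measures something else, the place on the way. The path runs in one stage.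

I go on along the path and watch C6-C1 and S5-C3 again. 97% into the stretch of the path in which the bonds change, the electronic energy at B3LYP-D3(BJ)/def2-SVP in the gas phase stands at 53.8 kcal/mol below the complex of the two partners; C6-C1 is 1.48 Å long (bond order 1.15), S5-C3 is 1.89 Å long (1.10).

The point at 97% of that stretch is not the path's end: its energy stands 16.4 kcal/mol above the minimum at the product end of the path. The step as a whole has a -70.2 kcal/mol reaction energy at B3LYP-D3(BJ)/def2-SVP in the gas phase, in electronic energy, between the minima at the two ends of the path. On the same geometries the more reliable ωB97M-V/def2-TZVP gives this step a reaction energy of -78.2 kcal/mol.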